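Before any energy is mentioned, what does the drawing itself establish? `C[C:3](=[S:4])[O:8][c:9]1ccc(-c2ccc(Cl)cc2)cc1>>C[C:3]([S:4][c:9]1ccc(-c2ccc(Cl)cc2)cc1)=[O:8]` On the left, C3 carries a methyl group, a double bond to S4 and a single bond to O8. O8 is also bonded to C9, a ring carbon of an aryl group, and the para position of that ring bears a second ring with a chlorine atom on it. On the right, the methyl group is still on C3, while the aryl group is now bonded to S4 through C9. Two drawn bonds are at stake at C9: C9-S4 forms and C9-O8 breaks. At the other end of the group, O8-C3 rises to a double bond and C3-S4 drops to a single bond.

The step drawn here, read from left to right, is a 1,3 shift of an aryl group from oxygen to sulfur in O-aryl thiono compounds.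

The drawing tells us which atoms are involved, but it gives no energies. What has to be known? How high does the saddle point stand above the reactant? Does that figure stay put when the energy method changes, or when the molecule is placed in a continuum? Where does the step end?

A barrier is worth quoting only once its terms are stated. For what follows, unless something else is named, an energy here is an electronic energy at ωB97M-V/def2-TZVP on geometries from B3LYP-D3(BJ)/def2-SVP in the gas phase and a barrier is counted from the reactant at its lowest located minimum. On that footing, the saddle point stands at a 43.7 kcal/mol barrier at ωB97M-V/def2-TZVP//B3LYP-D3(BJ)/def2-SVP in the gas phase, in electronic energy, above the reactant at its lowest located minimum.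

One figure alone deserves a challenge. What happens when the structures stay as they are? Keeping the structures of the saddle point and of the minima on both sides as B3LYP-D3(BJ)/def2-SVP gave them, the barrier in electronic energy above the reactant at its lowest located minimum in the gas phase is 41.6 kcal/mol at B3LYP-D3(BJ)/def2-SVP, 41.5 kcal/mol at B3LYP/6-31G(d), 45.7 kcal/mol at M06-2X/6-311+G(d,p), 45.9 kcal/mol at ωB97X-D/def2-SVP and 43.7 kcal/mol at ωB97M-V/def2-TZVP.

How far does each move from the level that supplied the geometries? With B3LYP-D3(BJ)/def2-SVP as the reference, B3LYP/6-31G(d)//B3LYP-D3(BJ)/def2-SVP moves the barrier, counted from the reactant at its lowest located minimum, by no more than 0.1 kcal/mol, in electronic energy in the gas phase: the two values count as about the same. The next comparison concerns a different functional: with B3LYP-D3(BJ)/def2-SVP as the reference, M06-2X/6-311+G(d,p)//B3LYP-D3(BJ)/def2-SVP gives a barrier, counted from the reactant at its lowest located minimum, that is 4.1 kcal/mol higher, in electronic energy in the gas phase. A third comparison remains: with B3LYP-D3(BJ)/def2-SVP as the reference, ωB97X-D/def2-SVP//B3LYP-D3(BJ)/def2-SVP gives a barrier, counted from the reactant at its lowest located minimum, that is 4.3 kcal/mol higher, in electronic energy in the gas phase.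

The sceptic's remaining question about the barrier concerns the surroundings. Does a continuum move the saddle point relative to the reactant? Start with one solvent. The barrier, counted from the reactant at its lowest located minimum, moves by 0.1 kcal/mol on the way from the gas phase into a conductor-like polarizable continuum model of acetonitrile, at B3LYP-D3(BJ)/def2-SVP, in electronic energy: the two values count as about the same. A second continuum treatment of that solvent comes next: the barrier, counted from the reactant at its lowest located minimum, moves by 0.1 kcal/mol on the way from the gas phase into the SMD (solvation model based on density) continuum model of acetonitrile, at B3LYP-D3(BJ)/def2-SVP, in electronic energy: the two values count as about the same. Then take the other solvent. The barrier, counted from the reactant at its lowest located minimum, moves by 0.0 kcal/mol on the way from the gas phase into a conductor-like polarizable continuum model of toluene, at B3LYP-D3(BJ)/def2-SVP, in electronic energy: the two values count as about the same. Its second continuum treatment completes the set: the barrier, counted from the reactant at its lowest located minimum, moves by 0.0 kcal/mol on the way from the gas phase into the SMD (solvation model based on density) continuum model of toluene, at B3LYP-D3(BJ)/def2-SVP, in electronic energy: the two values count as about the same.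

Where, then, does the step lead once the aryl group is on S4? The path shows a -11.0 kcal/mol reaction energy at B3LYP-D3(BJ)/def2-SVP in the gas phase, in electronic energy, between the minima at the two ends of the path. The step has a -12.0 kcal/mol reaction energy at ωB97M-V/def2-TZVP//B3LYP-D3(BJ)/def2-SVP in the gas phase, in electronic energy, between the minima at the two ends of the path.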